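Seeing the step `CO[C:1]([CH:4]=[CH2:8])=[CH2:5].C[C:7](C=O)=[CH2:6]>>CO[C:1]1=[CH:4][CH2:8][CH2:6][C@@:7](C)(C=O)[CH2:5]1`, the forecaster reasoned that the methoxy group on C1 would push electron density into the diene end C5. The step drawn here, read from left to right, is a Diels-Alder reaction. Partner A is `[CH2:8]=[CH:4][C:1](=[CH2:5])OC`, which bears C1, C4, C5 and C8, and partner B is `[CH2:6]=[C:7](C)C=O`, which bears C6 and C7.

Read from the drawing, two bonds form, C8-C6 and C5-C7, and they close a ring of six atoms. That ring holds C1, C4, C8, C6, C7 and C5 in this order around its edge. C4-C1 rises to a double bond, while C8-C4, C1-C5 and C6-C7 each drop to a single bond. C7 carries a methyl group and the aldehyde group, and in the product it is a quaternary carbon bonded to C5 and C6.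

The forecaster pictured an electron-rich diene meeting an electron-poor dienophile. The forecaster reasoned that the aldehyde group would withdraw density mainly from C6. It reasoned that the natural pairing of these polarities would join C5 to C6. The forecaster judged that the bonds drawn here would give a weaker electronic match. The approach of C5 to the substituted carbon C7 should be hampered by its two groups. The forecaster reasoned that C8-C6 would be the more advanced bond, since two methylene carbons would meet there and a large acceptor coefficient on C6 would help. The forecaster expected C5-C7 to lag at a clearly greater distance. The weaker match and the hampered approach should both raise the barrier relative to a well matched pairing of diene and dienophile. The forecaster concluded that both forming bonds would still be long at the transition state. It reasoned that the diene would be only partly flattened, so that the transition state should lie early on the path.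

The optimised geometry settles the distances. It has a C8-C6 distance of 2.00 Å at the transition state. The forecast of 2.15 Å for C8-C6 turned out 0.15 Å too long, which counts as a hit. The other new bond appears with a C5-C7 distance of 2.62 Å. The forecast of 2.45 Å for C5-C7 turned out 0.17 Å too short. Ring closure then brings a C8-C6 distance of 1.54 Å at the product end of the path and a C5-C7 distance of 1.56 Å.

Bonding can be followed as well as distance. Bond orders are Wiberg bond orders in the IAO basis and charges are IAO charges, at B3LYP-D3(BJ)/def2-SVP. The optimised structure has C8-C6 with a bond order of 0.50 at the transition state and C5-C7 with a bond order of 0.19. The bonds drawn double in the reactants appear as C8-C4 with a bond order of 1.43, C1-C5 with a bond order of 1.49 and C6-C7 with a bond order of 1.39. Beside these stands C4-C1 with a bond order of 1.29. In terms of progress, C8-C6 has covered 50% of the way to its product bond order, and C5-C7 has covered 20% of the way to its product bond order. The two forming bonds have made 35% of their change in bond order on average. The structure carries a synchronicity of 0.57 at the transition state. How far along the path does the transition state stand? The blind forecast that the transition state would be early holds: the transition state is early. As for the course of the two new bonds, along the path C8-C6 changes before C5-C7. Overall, the path runs in one stage. Between the two molecules, partner A has given up 0.13 e of charge at the transition state, and partner B has taken up 0.13 e of charge at the transition state.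

Energies remain. Unless something else is named, barriers are counted from the separated molecules and given in electronic energy, in the gas phase, at ωB97M-V/def2-TZVP//B3LYP-D3(BJ)/def2-SVP. The frontier orbitals come in here: the gap from the HOMO of partner A to the LUMO of partner B at B3LYP-D3(BJ)/def2-SVP, 4.2 eV, is smaller than the gap from the HOMO of partner B to the LUMO of partner A at B3LYP-D3(BJ)/def2-SVP, 6.3 eV. For the whole step the calculation has a reaction energy that comes to -43.4 kcal/mol in electronic energy between the separate, relaxed molecules of the two sides at ωB97M-V/def2-TZVP//B3LYP-D3(BJ)/def2-SVP in the gas phase. A breakdown of the climb uses the geometry of the saddle point, and the 18.8 kcal/mol of electronic energy to distort partner A, the 13.6 kcal/mol of electronic energy to distort partner B and the electronic interaction energy of -19.1 kcal/mol between them add up to the barrier of 13.3 kcal/mol in electronic energy above the separated molecules at B3LYP-D3(BJ)/def2-SVP in the gas phase. The step has a barrier of 21.2 kcal/mol in electronic energy above the separated molecules at ωB97M-V/def2-TZVP//B3LYP-D3(BJ)/def2-SVP in the gas phase. The blind forecast of 21.0 kcal/mol for the barrier in electronic energy above the separated molecules at ωB97M-V/def2-TZVP//B3LYP-D3(BJ)/def2-SVP in the gas phase turned out 0.2 kcal/mol too low, which counts as a hit.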